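`C1CC1[C:5]#[N+:6][N-:4][CH:2]=[CH2:1]`

A cyclopropyl group sits on C5 and a vinyl group, made up of C2 and C1, sits on N4 in the reaction as drawn: `C1CC1[C:5]#[N+:6][N-:4][CH:2]=[CH2:1]>>C1CC1[C:5]1=[N:6][N:4]=[CH:2][CH2:1]1`. The step drawn here, read from left to right, is a 1,5-electrocyclisation of an N-vinyl nitrile imine. The reactant is an open chain running from C5 through N6, N4 and C2 to C1. C5 is triply bonded to N6, N6 bears a formal positive charge and N4 a formal negative charge, and C2 is doubly bonded to the methylene end C1. C2 carries one hydrogen and C5 none. The product is a neutral five-membered ring of two adjacent nitrogen atoms and three carbon atoms, with the cyclopropyl group as its only substituent. The one new bond is C5-C1, which closes the ring. No bond breaks. C5-N6 is a double bond in the product, N4-C2 rises to a double bond, and C2-C1 drops to a single bond. Electronic energies in the gas phase are used throughout; each reaction energy is taken between the reactant and the product, each at its lowest located minimum; the two levels differ in how the energy is computed, not in the structures: the geometries are those of B3LYP-D3(BJ)/def2-SVP. The reaction energy of this step is -35.9 kcal/mol at B3LYP/def2-SVP, -38.2 kcal/mol at B3LYP-D3(BJ)/def2-SVP: the reaction energy shifts by -2.3 kcal/mol. For this class (133 counted steps), the shift has a median of -1.5 kcal/mol, eight of ten from -2.1 kcal/mol to -0.7 kcal/mol; this step is among those counted and lies under that span. With a further step of this class in hand, the estimate of the reaction energy at B3LYP-D3(BJ)/def2-SVP is the value at B3LYP/def2-SVP less 1.5 kcal/mol, give or take 0.8 kcal/mol, that span's farthest reach from its median; that margin is on the change of level alone. Applied to this step, the rule turns -35.9 kcal/mol into -37.4 kcal/mol (less 1.5 kcal/mol); the value computed at B3LYP-D3(BJ)/def2-SVP is -38.2 kcal/mol; the two values lie 0.8 kcal/mol apart, inside the margin; since the margin is the span's longer side, a step beyond the end nearer the median can still lie inside it. B3LYP-D3(BJ)/def2-SVP puts this step's reaction energy too high: on the same geometries ωB97M-V/def2-TZVP gives -50.1 kcal/mol.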